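The question is which bonds change between the named atoms in `C[Se@:2](=[O:1])[CH:7]1CCC(C#N)(C#N)C[CH2:6]1>>C[Se:2][OH:1].N#CC1(C#N)CC[CH:7]=[CH:6]C1`.

As drawn, from left to right, this step is a selenoxide syn elimination.

Se2 carries a methyl group and a double bond to O1, and it is drawn with a defined configuration. Its remaining bond goes to C7, a ring carbon with one hydrogen, in a ring of six carbons. Next to C7 in that ring stands C6, a methylene carbon that bears H6. Beyond C6, one further methylene separates it from the ring carbon with two cyano groups, and the other neighbour of C7 is a methylene too.

H6 passes from C6 to O1: H6-C6 breaks and H6-O1 forms. C7-Se2 breaks, and Se2 leaves the ring with its methyl group and O1. Se2-O1 drops to a single bond. C6-C7 rises to a double bond, and the ring product is a cyclohexene. At the saddle point, H6, O1, Se2, C7 and C6 form a ring of five atoms. In the selenium product, Se2 bears the methyl group and O1, and O1 bears the former H6.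

One level serves throughout, B3LYP-D3(BJ)/def2-SVP, and the energies are electronic; the structures are the gas-phase ones throughout, and a solvent model is laid on them in single-point calculations; the zero of every barrier is the reactant at its lowest located minimum.

From a conductor-like polarizable continuum model of acetonitrile to the SMD (solvation model based on density) continuum model of acetonitrile this step's barrier goes from 24.1 kcal/mol to 23.8 kcal/mol; the shift with the change of model is -0.3 kcal/mol.

Among the steps counted for the class, 148 in all, the median shift of the barrier is -0.4 kcal/mol; eight of ten lie between -0.7 kcal/mol and -0.1 kcal/mol; this step does not belong to those counted and lies within that span.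

As for a further step of this class, take 0.4 kcal/mol off the value in the conductor-like model of acetonitrile, and the result estimates that step's barrier in the SMD model of acetonitrile, in most cases within 0.3 kcal/mol, the farthest that the span runs from its median; the margin takes up the spread of the shift: how near a continuum model comes to a real solvent is another matter; with 0.3 kcal/mol of margin on 0.4 kcal/mol, eight cases of ten share the sign of the shift, while its size runs from -0.7 kcal/mol to -0.1 kcal/mol: which way is settled, how far is not.

Carried out on this step, the rule gives 24.1 kcal/mol less 0.4 kcal/mol, that is 23.7 kcal/mol, beside 23.8 kcal/mol computed in the SMD model of acetonitrile; the two lie 0.1 kcal/mol apart, inside the margin; with nothing taken off the gap would be 0.3 kcal/mol.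

How often such an estimate holds was counted on some computed cases of the class; for further cases it may hold less often.

On the same geometries the more reliable ωB97M-V/def2-TZVP puts this step's gas-phase barrier 7.7 kcal/mol higher than B3LYP-D3(BJ)/def2-SVP does.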